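Question: in the step `Brc1ccc(/[N:4]=[CH:6]/[CH:3]=[CH:8]\[CH3:7])cc1>>Brc1ccc([NH:4]/[CH:6]=[CH:3]\[CH:8]=[CH2:7])cc1`, which bonds are new on the right-hand side, which are gone, and between which named atoms?

The reacting nitrogen N4 carries a para-bromophenyl group, and the carbon C7 that holds H7 ends a chain of four carbons, running C6, C3, C8, C7, with C6 bonded to N4.

The step drawn here, read from left to right, is a [1,5] sigmatropic shift of hydrogen from a methyl group, cis to the imine carbon and facing the lone pair of nitrogen, to the nitrogen of a 1-azadiene, giving a dienamine.

The reactant `[CH3:7]/[CH:8]=[CH:3]\[CH:6]=[N:4]\c1ccc(Br)cc1` is an imine: N4 has a double bond to C6 and holds no hydrogen, C8-C3 is the one carbon-carbon double bond of the chain, and C7 holds three hydrogens. The product `[CH2:7]=[CH:8]/[CH:3]=[CH:6]\[NH:4]c1ccc(Br)cc1` is a secondary amine whose chain has two carbon-carbon double bonds: N4 holds the former H7, and C7 is a methylene end with two hydrogens. On the product side the H7-N4 bond is new, and the H7-C7 bond is gone. H7 is the one atom that changes its partner. The drawn bonds of the chain change as well: C6-N4 drops to a single bond, C3-C6 rises to a double bond, C8-C3 drops to a single bond, and C7-C8 rises to a double bond. As drawn, the product has N4 and C8 cis across C3-C6.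

Each reaction energy is the difference between the reactant and the product, each at its lowest located minimum: what the product side has, less what the reactant side has; a single level serves throughout, B3LYP-D3(BJ)/def2-SVP in the gas phase, for geometries and harmonic frequencies too; throughout this class one molecule becomes another; 298.15 K, every species an ideal gas at 1 atm; the entropy term means minus the temperature times the entropy of the product side less that of the reactant side, so lost entropy shows as a plus.

For this step the calculation gives a reaction energy of 0.5 kcal/mol in electronic energy and of 0.8 kcal/mol in free energy: its correction is +0.3 kcal/mol.

The correction splits into +0.6 kcal/mol from zero-point energy and thermal enthalpy and -0.3 kcal/mol from the entropy term.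

For the 17,607 computed steps of whatever class in which one molecule becomes another, the largest with 26 non-hydrogen atoms, the corrections centre on a median of +0.1 kcal/mol, with four in five between -1.6 kcal/mol and +3.1 kcal/mol; so the rule by the count of molecules reads, for a step of no known class: its electronic reaction energy unchanged, with 3.0 kcal/mol as the margin.

In this one class 193 steps are counted: median correction +1.1 kcal/mol, four fifths of them between +0.3 kcal/mol and +1.9 kcal/mol; this step's own correction lies at the lower end of that range.

The class's rule gives a further step's reaction energy in free energy as its electronic reaction energy plus 1.1 kcal/mol, and its margin is 0.8 kcal/mol, and at least four in five of the counted corrections lie that near the median; a margin here is on the correction alone, not on the reaction energy's own accuracy; the class's margin, 0.8 kcal/mol, is more than half of its median correction's 1.1 kcal/mol: the class's rule tells the sign of the correction rather than its size.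

This step by the count of molecules: 0.5 kcal/mol unchanged, against 0.8 kcal/mol from the calculation, a gap of 0.3 kcal/mol, inside the count's margin of 3.0 kcal/mol.

The class's rule, worked likewise: 0.5 kcal/mol plus 1.1 kcal/mol gives 1.6 kcal/mol, and that lies 0.8 kcal/mol from the computed 0.8 kcal/mol, inside the class's margin of 0.8 kcal/mol; of the two the rule by the count of molecules lands nearer.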